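In `C[S@@:7]([CH2:3][CH3:5])=[N:6]S(=O)(=O)c1ccco1>>[CH2:5]=[CH2:3].C[S:7][NH:6]S(=O)(=O)c1ccco1`, H5-N6 has to be made, and H5-C5 and C3-S7 have to be broken. The step drawn here, read from left to right, is a syn elimination of a sulfilimine over five centres, the nitrogen taking the beta hydrogen, giving an alkene and a sulfenamide.

What is the molecule on the left? It is a sulfilimine. S7 carries a methyl group, an ethyl chain bonded through C3, and a double bond to N6, and it is drawn as a stereocentre. N6 carries a sulfonyl group, and the sulfur of that group is bonded to a furan ring at the carbon next to the ring oxygen.

Where does the hydrogen start and where does it end? C3 is the methylene carbon on S7, and C5 is the methyl carbon at the end of the chain. H5 stands on C5 in the reactant and passes from C5 to N6.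

What stands on the right? One molecule is ethene, in which C5-C3 rises to a double bond and each carbon carries two hydrogens. The other is the sulfenamide. Its S7 has two single bonds, one to the methyl group and one to N6, and is drawn with no stereocentre. Its N6 carries the former H5 and the sulfonyl group. The link between sulfur and nitrogen, drawn double on the left, is drawn single on the right.

One set of geometries, optimised at B3LYP-D3(BJ)/def2-SVP, serves both levels; a reaction energy is the difference between the separate, relaxed molecules of the two sides; all energies are electronic energies in the gas phase.

The reaction energy of this step is -5.6 kcal/mol at B3LYP/def2-SVP, 0.7 kcal/mol at B3LYP-D3(BJ)/def2-SVP; the shift is +6.3 kcal/mol; the two levels give the reaction energy opposite signs.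

Among the 39 steps counted for this class, the median shift is +6.6 kcal/mol, with eight of ten between +5.8 kcal/mol and +9.8 kcal/mol; among those counted, this step lies inside that span.

For a further step in this class, the estimate of the reaction energy at B3LYP-D3(BJ)/def2-SVP is the value at B3LYP/def2-SVP plus 6.6 kcal/mol, usually to within 3.2 kcal/mol, as far as that span reaches from the median; the margin is on the shift between the two levels alone, not on how accurate either level is.

This step by the rule: -5.6 kcal/mol plus 6.6 kcal/mol comes to 1.0 kcal/mol; at B3LYP-D3(BJ)/def2-SVP the calculation gives 0.7 kcal/mol, 0.3 kcal/mol away, inside the margin.

How often such an estimate holds was counted on some computed cases of the class; for further cases it may hold less often.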